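The forecaster's first thought on seeing the structures was that a formyl carbon should wander from one end of a three-carbon frame to the other. I want to follow that thought before I look at any number.

Let me set out what is drawn. The reactant is `C/[C:3](N)=[C:2](\O)[CH2:7][CH:5]=O`. C3 carries a methyl group and an amino group. C2 carries a hydroxy group. C7 is a methylene carbon, and it is joined to the aldehyde carbon C5. The product is `C[C@@:3](N)([CH:5]=O)[C:2](O)=[CH2:7]`. There C5 is attached to C3, and C7 is a terminal methylene end. I commit to the bookkeeping. C3-C5 forms. C7-C5 breaks. C7-C2 rises to a double bond. C2-C3 drops to a single bond. The reacting atoms C2, C3, C5 and C7 make a ring of four atoms at the transition state.

Now the forecast. The forecaster reasoned, mistakenly, that the amino group makes C3 the nucleophilic end (that group in fact pushes electron density to the far carbon, C2), and it reasoned that the electrophilic aldehyde carbon must land exactly on C3. It thought that this should ease the shift compared with an unsubstituted alkene. The forecaster judged four-centre acyl shifts to be costly by nature, and it thought that the heteroatom groups would offset this cost only in part. From these two pulls the forecaster inferred its value for the barrier.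

On the position of the transition state the argument ran through the energy balance. The forecaster argued that the product puts the amino group on a quaternary carbon and gives up the doubly heteroatom-substituted double bond. It concluded that the step should be endothermic. An endothermic shift, the forecaster reasoned, should place its transition state late. The new bond was expected to be already fairly short. The old bond was expected to be stretched somewhat further than the new one, with the carbon still bridging both ends.

That is the whole forecast. I turn to the calculation, geometry to begin with.

What does the migrating carbon look like on its way? The old bond starts with C7-C5 at 1.51 Å at the reactant end of the path. The new bond ends with C3-C5 at 1.54 Å at the product end of the path. These are my two reference marks. At the saddle point the optimised structure has C3-C5 at 2.00 Å at the transition state. On this forming bond, the forecast of 2.10 Å for C3-C5 came out 0.10 Å too long, which counts as a hit. I go on to the other side of the bridge. There the computed geometry shows C7-C5 at 2.02 Å. The forecast of 2.20 Å for C7-C5 came out 0.18 Å too long.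

Lengths are one measure. Bond orders are another. A word on definitions before I use them: the bond orders are of Wiberg's kind, in the IAO basis and the charges are IAO charges. The saddle point carries a bond order of 0.45 for C3-C5 at the transition state and a bond order of 0.48 for C7-C5. The frame beneath the carbon has a bond order of 1.23 for C7-C2 and a bond order of 1.17 for C2-C3. How far along is all this? On average the two forming and breaking bonds stand at 50% of their change in bond order. As to where the saddle point lies on the path, the blind forecast that the transition state would be late does not hold: the transition state is central. I also note a synchronicity of 0.94 at the transition state, and the path has a single stage.

Now the energies. The convention comes once: the level is B3LYP-D3(BJ)/def2-SVP in the gas phase and the energies are given in electronic energy, unless something else is named; a barrier is counted from the minimum at the reactant end of the path. Between the two ends the calculation finds a 6.9 kcal/mol reaction energy in electronic energy between the minima at the two ends of the path at B3LYP-D3(BJ)/def2-SVP in the gas phase. One question is left. How high is the climb to the four-membered arrangement? For this step I get a 52.8 kcal/mol barrier in electronic energy above the minimum at the reactant end of the path at B3LYP-D3(BJ)/def2-SVP in the gas phase. For the height of that climb, the blind forecast of 33.0 kcal/mol for the barrier in electronic energy above the minimum at the reactant end of the path at B3LYP-D3(BJ)/def2-SVP in the gas phase came out 19.8 kcal/mol too low.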